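Two bonds are at stake in `FC(F)(F)c1ccc(/[CH:1]=[CH:7]/[CH2:6][N:3]=[N+:2]=[N-:5])cc1>>FC(F)(F)c1ccc([C@@H:1]([N:5]=[N+:2]=[N-:3])[CH:7]=[CH2:6])cc1`: N5-C1, to be made, and N3-C6, to be broken.

As drawn, from left to right, this step is a [3,3]-sigmatropic shift of an allylic azide (Winstein rearrangement).

What does the reaction start from? The reactant, `[N-:5]=[N+:2]=[N:3][CH2:6]/[CH:7]=[CH:1]/c1ccc(C(F)(F)F)cc1`, has a three-carbon chain, C1, C7 and C6. A benzene ring stands at the C1 end and the azide group at the C6 end. C1 and C7 share the double bond and carry one hydrogen each, while C6 is a methylene carbon with two hydrogens. The azide is attached through N3. N2 is its central nitrogen, with a formal positive charge, and N5 is its free end, with a formal negative charge.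

Where does it end? The product, `[CH2:6]=[CH:7][C@H:1]([N:5]=[N+:2]=[N-:3])c1ccc(C(F)(F)F)cc1`, holds the same atoms in a new arrangement. The azide now hangs on C1, attached through N5, and N3 has become its free end. C1 carries four different groups in the product, the hydrogen, the benzene ring, N5 and C7, and it is drawn as a stereocentre with one configuration. C7 and C6 now form a vinyl group with a methylene end.

What becomes of the carbon chain? N5-C1 forms at one end of it and N3-C6 breaks at the other. C6-C7 rises to a double bond, and C7-C1 drops to a single bond. The atoms taking part run as one chain, N5, N2, N3, C6, C7, C1, and the new bond joins the two ends of that chain.

What becomes of the azide? Its two links to N2 are drawn as double bonds in the reactant and in the product alike. The formal positive charge stays on N2, and the formal negative charge passes from N5 to N3.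

What do the reacting atoms bear? C1 bears a hydrogen and the benzene ring, and that ring has a trifluoromethyl group para to the chain. C7 bears a hydrogen. C6 bears two hydrogens and no other group. The three nitrogens bear nothing beyond one another and the carbon at N3 or N5.

How far along its path does the saddle point of this step lie, and where does that stand among steps of its class?

At B3LYP-D3(BJ)/def2-SVP in the gas phase: electronic energies, counted from the minimum at the reactant end of the path; a bond's progress is the share made of its change in Wiberg bond order between the path's two ends. 25.7 kcal/mol up to the saddle point, +4.3 kcal/mol from end to end of the path. At the saddle point N5-C1 measures 2.13 Å (bond order 0.34) and N3-C6 measures 2.24 Å (bond order 0.28). The 47 steps of its class, computed alike, have a median of 53% for how far the two forming and breaking bonds have come at the saddle point, and eight of ten lie between 50% and 54%; here it is 54% on the mean: this step lies at the upper edge of that span, within a point of its end. These steps split at their median reaction energy, +3.7 kcal/mol: the less uphill half has its saddle points at a median of 50%, the other half at 54%: in this class the bonds have come less far at the saddle points of the less uphill steps; this step is of the more uphill half. Its class beside two others computed alike, in the order of their median reaction energies; each gives that median and the median of how far the bonds have come at the saddle points: 633 steps of the kind a 1,3-dipolar cycloaddition of a sulfine (a thiocarbonyl oxide) to an alkyne: -56.9 kcal/mol, 30%; 2,132 steps of the kind a Claisen-type [3,3]-sigmatropic rearrangement of an allyl vinyl or allyl aryl ether, sulfide or amine: -16.3 kcal/mol, 44%; this step's own class, 47 steps: +3.7 kcal/mol, 53%. Over the steps of this step's class the bond in N5-C1's place is the further along at the saddle point in 0 of every 100, the one in N3-C6's place in 94; in 6 the two are level or no call can be made; in this step N3-C6 is the further along. Within 3 points of the median of this step's class: there lie eight of ten or more of its steps, and so much a next step of the class has to allow for; less far the less uphill that next step is. At the more reliable ωB97M-V/def2-TZVP the median reaction energy for the 1,3-dipolar cycloaddition of a sulfine to an alkyne would be about -49 kcal/mol in place of -56.9 kcal/mol.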